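The question is how the step `C[C:1]1(C)[CH:5]=[CH:4][CH:2]=[C:6](C(=O)C(F)(F)F)[S:7]1>>C[C:1](C)=[CH:5]/[CH:4]=[CH:2]\[C:6](C(=O)C(F)(F)F)=[S:7]` runs along its path, where its transition state lies and how high its barrier stands.

C1 is a saturated ring carbon that carries two methyl groups, and it is bonded to S7 and to C5. S7 closes the ring by its bond to C6, and C6 carries the trifluoroacetyl group. C2 and C4 complete the ring between C6 and C5, with C5-C4 and C2-C6 drawn as double bonds on the left. As drawn, S7-C1 breaks. S7-C6, C1-C5 and C4-C2 each rise to a double bond, and C5-C4 and C2-C6 each drop to a single bond. The step drawn here, read from left to right, is a six-electron ring opening of a 2H-thiopyran, in which the bond from sulfur to the saturated ring carbon breaks, to an open-chain thiocarbonyl compound with a cis middle double bond.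

From these structures the forecaster reasoned that the large and soft orbitals of sulfur should overlap poorly with carbon. It expected the carbon-sulfur double bond of the open chain to be weak. The two methyl groups at C1 should push and the trifluoroacetyl group at C6 should pull, and the barrier should be eased by both. The forecaster judged the open-chain compound to be less stable than the ring, so the transition state should lie late with the carbon-sulfur bond already stretched. The forecaster assumed that the breaking bond and the shifting pi bonds would move in one concerted event with a single transition state.

Now to the path. Unless the sentence names something else, read every energy as electronic energy at B3LYP-D3(BJ)/def2-SVP in the gas phase and every barrier as measured from the minimum at the reactant end of the path. Bond orders are Wiberg bond orders in the IAO basis. The bond to watch is S7-C1, the one that breaks. 4% of the way along the stretch of the path in which the bonds change, the electronic energy at B3LYP-D3(BJ)/def2-SVP in the gas phase lies 9.0 kcal/mol above the minimum at the reactant end of the path; S7-C1 measures 1.99 Å (bond order 0.88).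

Where does the transition state lie? 69% of the stretch of the path in which the bonds change lies before the transition state. For this saddle point the calculation gives a 31.7 kcal/mol barrier above the minimum at the reactant end of the path, in electronic energy at ωB97M-V/def2-TZVP//B3LYP-D3(BJ)/def2-SVP in the gas phase. On the path itself the climb comes out as a 24.4 kcal/mol barrier above the minimum at the reactant end of the path, in electronic energy at B3LYP-D3(BJ)/def2-SVP in the gas phase. The blind forecast of 24.0 kcal/mol for the barrier in electronic energy above the minimum at the reactant end of the path at B3LYP-D3(BJ)/def2-SVP in the gas phase turned out 0.4 kcal/mol too low, which counts as a hit. On the position of the transition state, the blind forecast that the transition state would be late holds: early or late is judged here by the bond order: the breaking bond has come 76% of its way at the transition state (early under 40%, late over 60%), which makes it late; the place on the way, in per cent of the stretch, is a second measure. The blind forecast that the path would run in one stage holds: along the path the bonds change in one stage.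

S7-C1 comes up once more. 75% of the way along the stretch of the path in which the bonds change, the electronic energy at B3LYP-D3(BJ)/def2-SVP in the gas phase lies 24.3 kcal/mol above the minimum at the reactant end of the path; S7-C1 measures 2.71 Å (bond order 0.22). The path goes on beyond the point at 75% of that stretch: the energy there is still 3.4 kcal/mol above the minimum at the product end of the path. The step carries a reaction energy that comes to 20.9 kcal/mol between the minima at the two ends of the path, in electronic energy at B3LYP-D3(BJ)/def2-SVP in the gas phase.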